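Look at the groups around the reacting atoms in `O=C(c1ccc([C:6]#[N+:1][S-:8])cc1)C(F)(F)F.Br[C:9]#[CH:7]>>O=C(c1ccc(-[c:6]2[n:1][s:8][cH:7][c:9]2Br)cc1)C(F)(F)F`. In the larger partner, C6 carries a benzene ring, and that ring has a ketone at the opposite position, with a trifluoromethyl group on the ketone carbon. C6 is joined to N1, which holds the formal plus charge, and N1 is joined to S8, which holds the formal minus charge. The other partner is an alkyne with two different ends: C9 carries the bromine and C7 carries the hydrogen. On the right of the arrow, C6-C9 forms and S8-C7 forms. The bromine now stands on a ring carbon bonded to C6, and the hydrogen stands on a ring carbon bonded to S8. C6-N1 and C9-C7 are drawn as triple bonds on the left, and on the right both pairs of atoms belong to the ring. The product has a five-membered ring with a nitrogen and a sulfur bonded to each other, and the benzene ring with its ketone comes along unchanged.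

As drawn, from left to right, this step is a 1,3-dipolar cycloaddition of a nitrile sulfide to an alkyne.

Before I plan anything around this step, I want a few plain answers. How high is the barrier? Does that figure stay put when the method changes and the structures stay the same? Does a solvent move it? And where does the path end? One saddle point can be quoted as several correct numbers, so the convention comes before any figure. The level is ωB97M-V/def2-TZVP//B3LYP-D3(BJ)/def2-SVP in the gas phase and the energies are given in electronic energy, unless something else is named; a barrier is counted from the separated molecules.

For this saddle point, the calculation arrives at a 10.8 kcal/mol barrier in electronic energy above the separated molecules at ωB97M-V/def2-TZVP//B3LYP-D3(BJ)/def2-SVP in the gas phase.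

Now swap the method and leave the atoms where they are. Keeping the structures of the saddle point and of the minima on both sides as B3LYP-D3(BJ)/def2-SVP gave them, the barrier in electronic energy above the separated molecules in the gas phase is 7.8 kcal/mol at B3LYP-D3(BJ)/def2-SVP, 13.3 kcal/mol at M06-2X/def2-TZVP, 9.1 kcal/mol at PBE0-D3(BJ)/def2-TZVP, 13.5 kcal/mol at ωB97X-D/def2-TZVP and 10.8 kcal/mol at ωB97M-V/def2-TZVP.

Each shift starts from the method that supplied the geometries. Taking one method at a time, going from B3LYP-D3(BJ)/def2-SVP to M06-2X/def2-TZVP//B3LYP-D3(BJ)/def2-SVP, in electronic energy in the gas phase, raises the barrier, counted from the separated molecules, by 5.5 kcal/mol. Next in the calculation, going from B3LYP-D3(BJ)/def2-SVP to PBE0-D3(BJ)/def2-TZVP//B3LYP-D3(BJ)/def2-SVP, in electronic energy in the gas phase, raises the barrier, counted from the separated molecules, by 1.3 kcal/mol. And for the remaining comparison, going from B3LYP-D3(BJ)/def2-SVP to ωB97X-D/def2-TZVP//B3LYP-D3(BJ)/def2-SVP, in electronic energy in the gas phase, raises the barrier, counted from the separated molecules, by 5.7 kcal/mol.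

Last comes the solvent, with two continuum models for each of two solvents. For one solvent, going from the gas phase to a conductor-like polarizable continuum model of acetonitrile at B3LYP-D3(BJ)/def2-SVP, in electronic energy, raises the barrier, counted from the separated molecules, by 2.2 kcal/mol, and going from the gas phase to the SMD (solvation model based on density) continuum model of acetonitrile at B3LYP-D3(BJ)/def2-SVP, in electronic energy, raises the barrier, counted from the separated molecules, by 2.2 kcal/mol. For the other solvent, going from the gas phase to a conductor-like polarizable continuum model of toluene at B3LYP-D3(BJ)/def2-SVP, in electronic energy, raises the barrier, counted from the separated molecules, by 1.1 kcal/mol, and going from the gas phase to the SMD (solvation model based on density) continuum model of toluene at B3LYP-D3(BJ)/def2-SVP, in electronic energy, raises the barrier, counted from the separated molecules, by 1.7 kcal/mol.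

That leaves the end of the path. The step has a reaction energy in electronic energy between the minima at the two ends of the path at B3LYP-D3(BJ)/def2-SVP in the gas phase that comes to -76.8 kcal/mol. The step also has a reaction energy in electronic energy between the minima at the two ends of the path at ωB97M-V/def2-TZVP//B3LYP-D3(BJ)/def2-SVP in the gas phase that comes to -86.1 kcal/mol.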